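In the amine oxide `C[CH:2](C)[C:9](C)(C)[N+:8](C)(C)[O-:5]`, N8 carries a positive formal charge, two methyl groups and O5, which bears a negative formal charge. C9, joined to N8, carries two methyl groups. Its neighbour C2 carries two methyl groups and the single hydrogen H2. In this step H2 passes from C2 to O5: the H2-C2 bond breaks, the H2-O5 bond forms, the C9-N8 bond breaks and C2-C9 rises to a double bond. The products are the alkene `CC(C)=C(C)C` and the hydroxylamine `CN(C)O`.

The forecaster reasoned that the strongly basic oxygen would drive the transfer of H2. The forecaster thought that the H2-C2 bond on a tertiary carbon would be somewhat weaker than a primary or secondary one. It reasoned that breaking C9-N8 would release energy pent up around the heavily substituted centres, and that this would push the barrier down. The forecaster judged that lining up the lone H2 with the nitrogen-oxygen bond might cost some conformational energy. The forecaster expected a clearly downhill reaction energy from that release and from the tetrasubstituted alkene.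

For the numbers that come next, the level is ωB97M-V/def2-TZVP//B3LYP-D3(BJ)/def2-SVP in the gas phase and the energies are given in electronic energy, unless something else is named; a barrier is counted from the reactant at its lowest located minimum. The calculation finds for this step a barrier of 24.5 kcal/mol in electronic energy above the reactant at its lowest located minimum at ωB97M-V/def2-TZVP//B3LYP-D3(BJ)/def2-SVP in the gas phase. The blind forecast of 24.0 kcal/mol for the barrier in electronic energy above the reactant at its lowest located minimum at ωB97M-V/def2-TZVP//B3LYP-D3(BJ)/def2-SVP in the gas phase was 0.5 kcal/mol too low, which counts as a hit. The step ends with a -0.5 kcal/mol reaction energy in electronic energy between the separate, relaxed molecules of the two sides at ωB97M-V/def2-TZVP//B3LYP-D3(BJ)/def2-SVP in the gas phase. On the balance of the two sides, the blind forecast of -18.0 kcal/mol for the reaction energy in electronic energy between the separate, relaxed molecules of the two sides at ωB97M-V/def2-TZVP//B3LYP-D3(BJ)/def2-SVP in the gas phase was 17.5 kcal/mol too low.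

A barrier also depends on where the count begins, and the path of a step need not begin at the reactant's lowest minimum. The same saddle point also carries a barrier of 24.2 kcal/mol in electronic energy above the minimum at the reactant end of the path at ωB97M-V/def2-TZVP//B3LYP-D3(BJ)/def2-SVP in the gas phase.

The level of theory is the next thing to vary. With the saddle point and the minima on both sides kept as optimised at B3LYP-D3(BJ)/def2-SVP, the barrier in electronic energy above the reactant at its lowest located minimum in the gas phase comes to 13.9 kcal/mol at B3LYP-D3(BJ)/def2-SVP, 25.8 kcal/mol at M06-2X/def2-TZVP, 22.4 kcal/mol at ωB97X-D/6-311+G(d,p), 19.5 kcal/mol at ωB97X-D/def2-SVP and 24.5 kcal/mol at ωB97M-V/def2-TZVP. Written as shifts, going from B3LYP-D3(BJ)/def2-SVP to ωB97X-D/def2-SVP//B3LYP-D3(BJ)/def2-SVP, in electronic energy in the gas phase, raises the barrier, counted from the reactant at its lowest located minimum, by 5.7 kcal/mol. Likewise, going from B3LYP-D3(BJ)/def2-SVP to ωB97X-D/6-311+G(d,p)//B3LYP-D3(BJ)/def2-SVP, in electronic energy in the gas phase, raises the barrier, counted from the reactant at its lowest located minimum, by 8.5 kcal/mol. In the same way, going from B3LYP-D3(BJ)/def2-SVP to M06-2X/def2-TZVP//B3LYP-D3(BJ)/def2-SVP, in electronic energy in the gas phase, raises the barrier, counted from the reactant at its lowest located minimum, by 11.9 kcal/mol.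

Continuum media enter last. Going from the gas phase to a conductor-like polarizable continuum model of acetonitrile at B3LYP-D3(BJ)/def2-SVP, in electronic energy, raises the barrier, counted from the reactant at its lowest located minimum, by 3.5 kcal/mol, and going from the gas phase to the SMD (solvation model based on density) continuum model of acetonitrile at B3LYP-D3(BJ)/def2-SVP, in electronic energy, raises the barrier, counted from the reactant at its lowest located minimum, by 2.6 kcal/mol. For the second solvent, going from the gas phase to a conductor-like polarizable continuum model of toluene at B3LYP-D3(BJ)/def2-SVP, in electronic energy, raises the barrier, counted from the reactant at its lowest located minimum, by 1.9 kcal/mol, and going from the gas phase to the SMD (solvation model based on density) continuum model of toluene at B3LYP-D3(BJ)/def2-SVP, in electronic energy, moves the barrier, counted from the reactant at its lowest located minimum, by 0.7 kcal/mol, which counts as about the same.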